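`[CoH:3]<-1(<-[C-]#[O+])(<-[C-]#[O+])(<-[CH2:2]=[CH:5]1CNc1c2ncn([C@@H]3S[C@H](CO)[C@H](O)C3)c2nc(n1)N)<-[P:1](C)(C)C`

Next to the metal stand H3 and the alkene carbons C2 and C5, and C5 carries a chain that runs through a nitrogen to an aminopurine, which bears a sulfur ring with hydroxymethyl and hydroxyl groups: `[CoH:3]<-1(<-[C-]#[O+])(<-[C-]#[O+])(<-[CH2:2]=[CH:5]1CNc1c2ncn([C@@H]3S[C@H](CO)[C@H](O)C3)c2nc(n1)N)<-[P:1](C)(C)C>>[Co:3](<-[C-]#[O+])(<-[P:1](C)(C)C)(<-[C-]#[O+])[C@H:5](CNc1c2c(nc(N)n1)n(cn2)[C@@H]1S[C@H](CO)[C@@H](C1)O)[CH3:2]`. An arrow marks a ligand atom that lends electrons to the metal, and arrows from neighbouring carbons stand for one side-on hold. In the starting complex Co3 carries trimethylphosphine and two carbon monoxide ligands. At the start P1 stands opposite H3 on Co3. The alkene starts turned across the bond from Co3 to H3 and must line up on the way. In kind, the step is an insertion of an alkene into a cobalt-hydrogen bond that gives the branched alkyl. C2-H3 forms, and Co3-H3 and Co3-C2 pass into an agostic contact. The drawing leaves it out, but at the end H3 and C2 are still held by Co3, an agostic contact. Energies and structures are those of a neural network potential named OrbMol v2; OrbMol v2 was fitted to ωB97M-V/def2-TZVPD; a small network taught at that level on similar steps corrected geometries and energies alike. All three points were computed with paired spins, as a singlet. One arrangement of the ligands was computed.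

The forecaster had the structures, the type of step, the method and a remark on the start, and no number. The forecaster took the start for a saturated cobalt hydride, with the hydrogen and the phosphine on the axis and the alkene and both carbon monoxides around the equator. The alkene had to turn before C2 could reach H3, and with the carbon monoxides accepting back-donation strongly it was held only moderately, so this turn was judged to cost part of the barrier without exceeding it. The hydride, opposite a strong donor, seemed fairly hydridic and mobile, which favoured a low saddle, yet C5 had to take the metal while its bulky side chain was pushed toward the phosphine and carbonyls, and this branched route was judged a little costlier than the linear one. The product looked like a secondary alkyl on an unsaturated metal, with a cobalt-hydrogen bond and the alkene's hold traded for a carbon-hydrogen bond and a weak, crowded cobalt-carbon bond. Some recovery through a side-on hold by a neighbouring carbon-hydrogen bond, or through contact with the side chain, seemed possible, which pointed to a mildly uphill step. The saddle was pictured as somewhat late yet still metal-assisted, with Co3-H3 stretched only modestly and the new bond from C2 to H3 still long.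

The calculation then gave its own account of the step. The measure is gas-phase electronic energy, from the first minimum. This step has a 10.3 kcal/mol barrier. The path was traced from one starting conformer. For the barrier the guess stood at 14.0 kcal/mol, 3.7 kcal/mol too high. Counted from the start, the final form is 1.6 kcal/mol higher, and the final form has a barrier that comes to 8.7 kcal/mol for the way back. The guess for the end minus the start, 5.0 kcal/mol, proved 3.4 kcal/mol too high. Zero-point energy is missing from the electronic energies, while a hydrogen moves in this step. At the top of the barrier C2-H3 is 1.67 Å, in the final form 1.17 Å. The guess for C2-H3 at the transition state, 1.72 Å, proved 0.05 Å too long. Co3-H3 is 1.46 Å in the starting form, 1.49 Å at the top of the barrier and 1.74 Å in the final form. The guess of 1.50 Å for Co3-H3 at the saddle point proved 0.01 Å too long. Co3-C2 goes from 2.06 Å in the starting form to 2.11 Å at the top of the barrier and to 2.20 Å in the final form. C5-C2 runs from 1.39 Å in the starting form to 1.40 Å at the top of the barrier and to 1.50 Å in the final form. Co3-C5 goes from 2.07 Å at the top of the barrier to 1.95 Å in the final form. The angle Co3-H3-C2 is 84° at the top of the barrier, and the angle C5-Co3-H3 measures 88° at the top of the barrier. Which carbon ends on cobalt was set by the drawing and not found by the calculation.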